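`[Pd+:2]([c:4]1cccc(NC(=O)Nc2c(C)cccc2C)c1)(<-[P:1](c1ccccc1)(c1ccccc1)c1ccccc1)<-[OH:5][B-:3](O)(O)[c:6]1cccs1`

Next to the metal sit an aryl ring carrying a urea chain, joined through C4, a phosphorus donor P1, and the oxygen O5 of a boronate. Boron B3 holds O5, two further hydroxy groups and a thienyl ring joined through C6.

`[Pd+:2]([c:4]1cccc(NC(=O)Nc2c(C)cccc2C)c1)(<-[P:1](c1ccccc1)(c1ccccc1)c1ccccc1)<-[OH:5][B-:3](O)(O)[c:6]1cccs1>>[Pd:2]([c:4]1cccc(NC(=O)Nc2c(C)cccc2C)c1)(<-[P:1](c1ccccc1)(c1ccccc1)c1ccccc1)([c:6]1cccs1)<-[OH:5][B:3](O)O`

The step is the transmetalation of an aryl boronate to palladium. Pd2 carries triphenylphosphine through P1. C6 leaves B3 for Pd2. Only this step of the coupling was computed, starting from the bound boronate.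

The forecast read the start as an ion pair held in one molecule, a cationic palladium with an open site opposite P1, bound by O5 of a negatively charged boronate. It judged this charge separation costly in the gas phase and expected the thienyl transfer to cancel it, leaving a neutral palladium diorganyl and neutral boric acid. The step was therefore called clearly downhill, though tempered by the two carbon groups ending up cis and by a weak oxygen donor left opposite the strongly trans-influencing aryl at C4. The four-membered ring through Pd2, O5, B3 and C6 seemed to need only mild distortion, and the electron-rich thienyl carbon C6 seemed already to lean toward the metal, which pointed to a small barrier with some ring strain. With an exothermic step and a low barrier, the forecast placed the saddle point early to middling, with C6 still well outside its final bonding distance and the bond from B3 to C6 only partly stretched. It took the urea-bearing aryl for a remote spectator and the phosphine for firmly bound.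

Energies are electronic, for the gas phase, and a barrier counts from the starting minimum. The numbers come from OrbMol v2, a neural network potential that learned from ωB97M-V/def2-TZVPD calculations; only one starting conformer was followed. The calculation finds a climb of 7.2 kcal/mol to the saddle point and a barrier of 16.1 kcal/mol for the way back. The guess for the barrier, 10.0 kcal/mol, lay 2.8 kcal/mol too high. The end lies 8.9 kcal/mol below the start. For end minus start the guess was -16.0 kcal/mol, 7.1 kcal/mol too low.

At the saddle point C6 stands opposite P1, and O5 opposite C4. The angle C4-Pd2-O5 is 174° before the step, 169° at the saddle point and 174° after the step. Before the step the angle C4-Pd2-C6 is 107°, at the saddle point 92°, after the step 85°. Pd2-P1 is 2.25 Å before the step, 2.30 Å at the saddle point and 2.36 Å after the step. At the saddle point B3-O5 comes to 1.48 Å; it is 1.54 Å before the step and 1.40 Å after the step. At the saddle point Pd2-C6 comes to 2.11 Å; it is 2.30 Å before the step and 2.03 Å after the step. On the forming bond at the saddle point the forecaster said 2.28 Å, which is 0.17 Å too long. C6-B3 is 1.67 Å before the step and 2.01 Å at the saddle point. For the breaking bond at the saddle point the guess was 1.80 Å, 0.21 Å too short.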